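`c1cc(ccc1Nc1c2c([nH]cn2)cc(-c2ccc[c:1]([NH:2][C:5]([CH3:6])=[O:4])c2C)n1)C(=O)N1CCOCC1`

Both sides of this step share every bond: nitrogen N2 stays on ring carbon C1, while the methyl group on the neighbouring ring carbon, the fused heteroaromatic core and the morpholine amide all stay in place. The molecule is `c1cc(ccc1Nc1c2c([nH]cn2)cc(-c2ccc[c:1]([NH:2][C:5]([CH3:6])=[O:4])c2C)n1)C(=O)N1CCOCC1`. What happens here is a turn around the bond from carbon to nitrogen of an N-aryl amide. The moving part is C5-N2, which joins carbonyl carbon C5 to nitrogen N2, with O4 and methyl carbon C6 on one end and H2 and C1 on the other. Before the turn C1 stands on the side of O4, and after the turn H2 does. The origin of both geometries and energies is a neural network potential, OrbMol v2.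

The forecaster first saw the barrier as the price of cutting the donation from N2 into the carbonyl, a price it mistakenly took to be left whole in the gas phase, where, with nothing around to support the dipole of the start, the barrier is in fact lower than in a polar solvent. It then reasoned that the aryl ring competed for that electron pair at the start and took it up at the top, which brought the figure below that of a simple secondary amide. The methyl group beside C1 twisted the ring, limiting that help while also straining the start, and the forecaster let these two effects cancel. The remote heteroaromatic core and morpholine amide counted only as mild electron withdrawal. For the end, it placed the aryl ring against C6, forced to turn away and lose conjugation, yet it kept the gap modest, as the methyl group had already paid part of that cost at the start. At the top, it pictured C5-N2 losing its double-bond character and stretching.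

Barriers start from the first minimum, as gas-phase electronic energy. The computation finds a saddle point 17.5 kcal/mol above the start. The path was followed from one initial conformer. The guess for the barrier, 16.5 kcal/mol, turned out 1.0 kcal/mol too low. The profile then gives 15.8 kcal/mol for the reverse step. The second minimum sits 1.7 kcal/mol above the first. For end minus start the forecast was 2.5 kcal/mol, 0.8 kcal/mol too high.

What happens along the moving part? At the saddle point C5-N2 stands at 1.46 Å; it is 1.37 Å before the turn and 1.37 Å after the turn. On the axis at the transition state the forecaster gave 1.44 Å, which is 0.02 Å too short. What happens at nitrogen N2 on the way up? The angle sum at N2 goes from 358° before the turn to about 325° at the saddle and to 360° after the turn. Where do the groups on N2 go? At the transition state the torsion angle O4-C5-N2-H2 comes to 55°; it is about 170° before the turn and about -5° after the turn. The torsion O4-C5-N2-C1 reads -62° at the saddle, against about 5° before the turn and about 180° after the turn. At the transition state both groups on N2 lean toward O4, one on each face of the carbonyl plane. Only one of the two paths over the top was followed. On the carbonyl carbon, the remaining bonds read as follows: before the turn C5-O4 is 1.21 Å, at the saddle point 1.20 Å, after the turn 1.22 Å. C5-C6 passes from 1.51 Å through 1.50 Å in the transition state to 1.51 Å. The potential was fitted to ωB97M-V/def2-TZVPD.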